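On seeing `[NH2:7][CH:8]1C[CH:1]1[C:5](=O)O` and its two products, `[CH:8]1=[CH:1]C1` and `[NH2:7][C:5](=O)O`, the forecaster pictured a fragmentation through a cycle of four atoms. The drawn structures fix the changes. The carboxyl carbon C5 is attached to the ring carbon C1, and the amino nitrogen N7 is attached to the neighbouring ring carbon C8. C1-C5 breaks, C8-N7 breaks, and C5-N7 forms, so the carboxyl group ends up on nitrogen and leaves with it. C1-C8 rises to a double bond inside the three-membered ring. The reacting atoms C1, C5, N7 and C8 are joined in a ring of four at the transition state.

The forecaster reasoned that an exchange of bonds around four centres would have poor orbital overlap and would demand a lot of energy. It reasoned that placing the new double bond inside a three-membered ring would add to the cost. The forecaster thought that the trigonal C5 could accept the lone pair of N7 while leaving C1, and it expected only slight help from this. It argued that the ring would keep N7 from an ideal approach to C5. On these points the forecaster expected a high barrier. The forecaster inferred that a step of this cost should have a transition state close to the products. It expected C1-C5 to be well stretched there, and it expected C5-N7 to be substantially formed already.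

The geometry comes before the energy. At the start of the path the calculation gives C1-C5 at 1.49 Å at the reactant end of the path and C8-N7 at 1.43 Å. The saddle point of the calculation shows C5-N7 at 1.49 Å and C1-C5 at 2.36 Å and C8-N7 at 1.79 Å at the transition state. For the new bond in the separated carbamic acid fragment the calculation gives C5-N7 at 1.36 Å at the product end of the path. The saddle point carries a single imaginary frequency of 702i cm-1, and within that motion C8-N7 makes up 56% of the stretching of the three forming and breaking bonds in the imaginary mode.

How far has each bond changed at this point? For what comes next, bond orders are Wiberg bond orders in the IAO basis and charges are IAO charges, at B3LYP-D3(BJ)/def2-SVP. The calculation gives a bond order of 0.86 for C5-N7 at the transition state and a bond order of 1.27 for C1-C8. For the two bonds that are given up, the bond order of C1-C5 at the transition state, 0.18, is smaller than that of C8-N7, 0.54. Over the whole set, on average the three forming and breaking bonds stand at 68% of their change in bond order at the transition state. On the course of the path, along the path the bonds change in one stage, and along the path C5-N7 changes before C8-N7. The charges tell where the electrons of the departing carboxyl group are held. On the ring carbon the calculation gives a charge of -0.18 e on C1 at the reactant end of the path and a charge of -0.42 e on C1 at the transition state. On nitrogen it gives a charge of -0.54 e on N7 at the reactant end of the path and a charge of -0.36 e on N7 at the transition state.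

What remains is the height of the saddle point. A convention is needed here: unless something else is named, an energy here is an electronic energy at M06-2X/def2-TZVP on geometries from B3LYP-D3(BJ)/def2-SVP in the gas phase, and a barrier is counted from the minimum at the reactant end of the path. The calculation gives a barrier of 84.1 kcal/mol in electronic energy above the minimum at the reactant end of the path at M06-2X/def2-TZVP//B3LYP-D3(BJ)/def2-SVP in the gas phase. For the whole step it gives a reaction energy of 33.7 kcal/mol in electronic energy between the minima at the two ends of the path at M06-2X/def2-TZVP//B3LYP-D3(BJ)/def2-SVP in the gas phase.

The guesses can now be taken one at a time. On the energy, the blind forecast of 68.0 kcal/mol for the barrier in electronic energy above the minimum at the reactant end of the path at M06-2X/def2-TZVP//B3LYP-D3(BJ)/def2-SVP in the gas phase came out 16.1 kcal/mol too low. On the new bond to nitrogen, the blind forecast of 1.88 Å for C5-N7 at the transition state came out 0.39 Å too long. On the bond between the ring and the carboxyl carbon, the forecast of 2.15 Å for C1-C5 came out 0.21 Å too short. On the place of the saddle point along the path, the blind forecast that the transition state would be late holds: this is a late transition state.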